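`CC[C:11]1=[C:4](C)[C@H:3]2[N:6]=[N:2][C@:1]1(C)[N:10]=[N:9]2>>CC[c:11]1[c:1](C)[n:2][n:6][cH:3][c:4]1C.[N:9]#[N:10]`

`COC[C:11]1=[C:4](C)[C@H:3]2[N:6]=[N:2][C@:1]1(C)[N:10]=[N:9]2>>COC[c:11]1[c:1](C)[n:2][n:6][cH:3][c:4]1C.[N:9]#[N:10]`

As drawn, from left to right, either reaction is a retro-Diels-Alder loss of dinitrogen from the bicyclic adduct of an azine and an alkyne.

One swap between the drawings: the ethyl member has an ethyl group on C11, and the methoxymethyl member has a methoxymethyl group on that same carbon. Every other atom is identical. Now the skeleton of each reactant. C1 and C3 are the bridgeheads, tied by three bridges of two atoms each: C11-C4, N6-N2 and N10-N9, all three drawn as double bonds. C1 carries a methyl group, C4 carries another, and C3 carries a hydrogen. The bond changes are the same in both members: C1-N10 and N9-C3 break, and no new bond forms as drawn. That frees the N10-N9 bridge as dinitrogen, with N9 and N10 joined by a triple bond. Now the varied group. C11 is bonded directly to C1, one end of the breaking C1-N10, so the group stands next to a reacting atom. C11 itself keeps its neighbours. Each member gives two products. One is dinitrogen. The other is a ring of six atoms with two adjacent nitrogens, carrying both methyl groups and the member's own group.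

Every barrier below is an electronic energy in the gas phase; the two barriers have the same kind of zero: the reactant at its lowest located minimum; one set of geometries, from B3LYP-D3(BJ)/def2-SVP, serves both levels; no lower barrier is named where the two lie within 1.0 kcal/mol.

The ethyl member's barrier stands at 1.4 kcal/mol and the methoxymethyl member's at 2.7 kcal/mol at B3LYP/def2-SVP, a gap of 1.3 kcal/mol with the ethyl member as the lower.

At B3LYP-D3(BJ)/def2-SVP, the ethyl member has a barrier of 1.3 kcal/mol and the methoxymethyl member one of 2.7 kcal/mol: the two lie 1.4 kcal/mol apart, and the ethyl member has the lower barrier.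

Between B3LYP/def2-SVP and B3LYP-D3(BJ)/def2-SVP the two barriers move by -0.1 kcal/mol (the ethyl member) and 0.0 kcal/mol (the methoxymethyl member); the gap, the methoxymethyl member's barrier less the ethyl member's, goes from +1.3 kcal/mol to +1.4 kcal/mol: a move of 0.1 kcal/mol.

For the 53 pairs counted in this class, which 42 reactions make up, a barrier's move has a median size of 0.1 kcal/mol, a gap's move one of 0.1 kcal/mol, and eight of ten gaps move by no more than 0.1 kcal/mol; where the gap is called at B3LYP/def2-SVP, in 13 pairs, the order holds at B3LYP-D3(BJ)/def2-SVP in 8, turns in none and is too close to call in 5; this pair is among those counted.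

As for a further pair of this class, the gap at B3LYP-D3(BJ)/def2-SVP is usually found within 0.1 kcal/mol of the gap at B3LYP/def2-SVP; a barrier by itself moves by 0.1 kcal/mol in the median, no further than a gap (0.1 kcal/mol); how true either level is lies outside these numbers.

Worked on this pair: a move of 0.1 kcal/mol, within the allowance of 0.1 kcal/mol; the pair's order holds: the ethyl member has the lower barrier at B3LYP/def2-SVP and at B3LYP-D3(BJ)/def2-SVP.

How often such an estimate holds was counted on some computed cases of the class; for further cases it may hold less often.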